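Which atoms join in `C[C:1]#[N+:6][O-:3].FC(F)(F)/[N:5]=[CH:7]/c1ccccc1>>C[C:1]1=[N:6][O:3][C@H:7](c2ccccc2)[N:5]1C(F)(F)F`, and what sits on each of them?

Begin with the groups on the atoms that react. In `C[C:1]#[N+:6][O-:3]` a methyl group sits on C1, and C1 is triply bonded to N6. N6 carries a positive formal charge and is singly bonded to O3, which carries a negative formal charge. In `FC(F)(F)/[N:5]=[CH:7]/c1ccccc1` a trifluoromethyl group sits on N5, while a phenyl ring and one hydrogen sit on C7, and a double bond joins N5 to C7. The step drawn here, read from left to right, is a 1,3-dipolar cycloaddition of a nitrile oxide to an imine.

Now follow the bonds. Two bonds form, both between the two molecules. C1-N5 is a new bond from the carbon of the former triple bond to the nitrogen of the former double bond. O3-C7 is a new bond from the oxygen to the carbon of the imine. The triple bond C1-N6 becomes a double bond, and N5-C7 drops to a single bond.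

Now look at the drawing of `C[C:1]1=[N:6][O:3][C@H:7](c2ccccc2)[N:5]1C(F)(F)F`. C1, N6, O3, C7 and N5 make up a ring of five atoms, and neither formal charge appears in it. N5 has three single bonds, to C1, to C7 and to the carbon of the trifluoromethyl group. C7 is a stereocentre, drawn with one configuration, and its four neighbours are O3, N5, the phenyl ring and the hydrogen.

Barriers are heights above the separated molecules; the level is B3LYP-D3(BJ)/def2-SVP throughout, and the kind of energy is electronic; the structures are the gas-phase ones throughout, and a solvent model is laid on them in single-point calculations. The barrier of this step is 6.6 kcal/mol in the gas phase, 9.7 kcal/mol in a conductor-like polarizable continuum model of acetonitrile; that makes a shift of +3.1 kcal/mol. Looking at all 73 counted steps of this class, the median shift of the barrier is +2.2 kcal/mol; eight of ten lie between +0.6 kcal/mol and +3.2 kcal/mol; this step, itself counted, lies within that span. With a further step of the class in view, to get the barrier in the conductor-like model of acetonitrile, add 2.2 kcal/mol to the one in the gas phase, the margin being 1.6 kcal/mol, the farthest that the span runs from its median; what the margin covers is the shift's spread among the counted steps, not a model's error; with 1.6 kcal/mol of margin on 2.2 kcal/mol, eight cases of ten share the sign of the shift, while its size runs from +0.6 kcal/mol to +3.2 kcal/mol. For the step at hand, 6.6 kcal/mol plus 2.2 kcal/mol gives 8.8 kcal/mol; in the conductor-like model of acetonitrile the calculation finds 9.7 kcal/mol, and that leaves 0.9 kcal/mol, inside the margin; the barrier in the gas phase, left as it is, lies 3.1 kcal/mol from the value computed in the conductor-like model of acetonitrile.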